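I start with the drawing: `O=C1CC/[N+:1](=[CH:4]/c2ccccc2)[N-:6]1.[CH2:7]=[O:2]>>O=C1CC[N:1]2[C@H:4](c3ccccc3)[O:2][CH2:7][N:6]12`. The left molecule is built on a five-membered ring, with two nitrogens, two methylene groups and a carbonyl carbon. N1 and N6 are bonded to each other. N1 carries the positive formal charge and N6 the negative one. N6 is also bonded to the ring carbonyl carbon. C4 stands outside the ring, doubly bonded to N1, and it bears a phenyl group and one hydrogen. The right molecule is formaldehyde: C7 is a methylene end, doubly bonded to O2.

Now I compare the two sides. C4-O2 forms. N6-C7 forms. C4-N1 drops to a single bond. O2-C7 drops to a single bond. N1, C4, O2, C7 and N6 are now linked in a new ring, fused to the old one along N1 and N6.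

The step drawn here, read from left to right, is a 1,3-dipolar cycloaddition of an azomethine imine to a carbonyl group.

That fixes the bonds. Now the energy questions. How high is the saddle point? How far does that number move when I hold the structures fixed and swap the method? What does a continuum medium do to it? Where does the step end?

I need a convention, and I fix it here: unless something else is named, an energy here is an electronic energy at ωB97M-V/def2-TZVP on geometries from B3LYP-D3(BJ)/def2-SVP in the gas phase and a barrier is counted from the separated molecules. On that footing, the calculation finds a barrier of 3.6 kcal/mol above the separated molecules, in electronic energy at ωB97M-V/def2-TZVP//B3LYP-D3(BJ)/def2-SVP in the gas phase.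

That is one number for one saddle point. I take the other methods next, all on the same structures. Side by side, on the geometries optimised at B3LYP-D3(BJ)/def2-SVP, the saddle point's and those of the minima on both sides, the barrier in electronic energy above the separated molecules in the gas phase comes to 3.6 kcal/mol at B3LYP-D3(BJ)/def2-SVP, 3.5 kcal/mol at B3LYP-D3(BJ)/6-31G(d), 7.7 kcal/mol at B3LYP-D3(BJ)/def2-TZVP, 2.6 kcal/mol at M06-2X/6-31G(d) and 3.6 kcal/mol at ωB97M-V/def2-TZVP.

Now I measure two of these against the method that built the geometries. I take them one at a time. To begin with, set against B3LYP-D3(BJ)/def2-SVP, B3LYP-D3(BJ)/6-31G(d)//B3LYP-D3(BJ)/def2-SVP moves the barrier, counted from the separated molecules, by 0.1 kcal/mol: the two values count as about the same; both barriers are in electronic energy in the gas phase. Next, set against B3LYP-D3(BJ)/def2-SVP, B3LYP-D3(BJ)/def2-TZVP//B3LYP-D3(BJ)/def2-SVP raises the barrier, counted from the separated molecules, by 4.1 kcal/mol; both barriers are in electronic energy in the gas phase.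

Last comes the medium. I have four settings to go through: two solvents, each with two continuum models. I stay with one solvent and then move to the other.

For the first setting, the barrier, counted from the separated molecules, rises by 4.5 kcal/mol on the way from the gas phase into a conductor-like polarizable continuum model of acetonitrile, at B3LYP-D3(BJ)/def2-SVP, in electronic energy. For the second, the barrier, counted from the separated molecules, rises by 3.3 kcal/mol on the way from the gas phase into the SMD (solvation model based on density) continuum model of acetonitrile, at B3LYP-D3(BJ)/def2-SVP, in electronic energy. I move to the other solvent now. For the third setting, the barrier, counted from the separated molecules, rises by 2.2 kcal/mol on the way from the gas phase into a conductor-like polarizable continuum model of toluene, at B3LYP-D3(BJ)/def2-SVP, in electronic energy. For the fourth, the barrier, counted from the separated molecules, rises by 1.3 kcal/mol on the way from the gas phase into the SMD (solvation model based on density) continuum model of toluene, at B3LYP-D3(BJ)/def2-SVP, in electronic energy.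

That leaves the end of the path. The product is `O=C1CC[N:1]2[C@H:4](c3ccccc3)[O:2][CH2:7][N:6]12`, where C4 carries the phenyl group and is bonded to N1 and O2.

The step has a reaction energy that comes to -12.4 kcal/mol between the minima at the two ends of the path, in electronic energy at B3LYP-D3(BJ)/def2-SVP in the gas phase.

It has a reaction energy that comes to -20.6 kcal/mol between the minima at the two ends of the path, in electronic energy at ωB97M-V/def2-TZVP//B3LYP-D3(BJ)/def2-SVP in the gas phase.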